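Let us start with what sits on the reacting atoms. The nitrone `[CH2:1]=[N+:4]([O-:5])c1ccccc1` is the same throughout: a phenyl ring stands on N4, O5 is the oxygen bonded to that nitrogen, and C1 is a bare methylene end. Its partner in the cyanomethyl member is `C[C:8]#[C:6]CC#N`, with a methyl group on C8 and the cyanomethyl group on C6. We write that member's whole change on the board: `c1ccc([N+:4](=[CH2:1])[O-:5])cc1.C[C:8]#[C:6]CC#N>>C[C:8]1=[C:6](CC#N)[CH2:1][N:4](c2ccccc2)[O:5]1`.

In every member C1-C6 forms and O5-C8 forms, C1-N4 drops to a single bond, and C6-C8 drops from a triple to a double bond. The reacting atoms C1, N4, O5, C8 and C6 make a ring of five atoms at the transition state.

What differs is the group on C6, directly on the alkyne carbon that receives C1, while the methyl group on C8 stays. The other three partners are `C[C:8]#[C:6]c1ccco1`, `C[C:8]#[C:6]c1ccoc1` and `C[C:8]#[C:6]c1ncco1`. We can sort them by what is drawn. In the cyanomethyl member a methylene carbon stands between C6 and the cyano group. In the other three a ring of five atoms is bonded straight to C6. In the 2-furyl group the attachment carbon has the ring oxygen as a neighbour, and in the 3-furyl group it has two ring carbons as neighbours. In the oxazol-2-yl group it lies between the ring oxygen and the ring nitrogen.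

From the structures alone, one would expect the group on C6 to set the barrier. The forecaster reasoned that the nitrone would act as the electron-rich partner. It reasoned that the group would matter through the empty orbital of the alkyne, and that it would also matter through the charge developing at C6. The oxazol-2-yl group should pull density out of the triple bond through conjugation, and it should give the lowest barrier of the four. The 2-furyl group should also help through conjugation with the triple bond. The 3-furyl group was thought to conjugate more weakly, and it should sit slightly above the 2-furyl member. The cyanomethyl group should offer just an inductive pull from its remote cyano group, and it should give the highest barrier.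

Now we put energies on the board, and unless something else is named, barriers are counted from the complex of the two partners and given in electronic energy, in the gas phase, at ωB97M-V/def2-TZVP//B3LYP-D3(BJ)/def2-SVP. The blind forecast that the barriers would rise in the order the oxazol-2-yl member, the 2-furyl member, the 3-furyl member and the cyanomethyl member does not hold: in rising order of the barrier in electronic energy above the complex of the two partners at ωB97M-V/def2-TZVP//B3LYP-D3(BJ)/def2-SVP in the gas phase: the oxazol-2-yl member, 15.3 kcal/mol; the 2-furyl member, 16.7 kcal/mol, and the cyanomethyl member, 17.5 kcal/mol, about the same; the 3-furyl member, 18.7 kcal/mol. The series covers a range of 3.4 kcal/mol between the lowest and the highest value of the barrier in electronic energy above the complex of the two partners at ωB97M-V/def2-TZVP//B3LYP-D3(BJ)/def2-SVP in the gas phase in the series. Beside it we write a range of 2.5 kcal/mol between the lowest and the highest value of the barrier in electronic energy above the complex of the two partners at B3LYP-D3(BJ)/def2-SVP in the gas phase in the series.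

We turn to the two ends of the path. In rising order of the reaction energy in electronic energy between the minima at the two ends of the path at ωB97M-V/def2-TZVP//B3LYP-D3(BJ)/def2-SVP in the gas phase: the oxazol-2-yl member, -50.4 kcal/mol; the cyanomethyl member, -47.6 kcal/mol, and the 2-furyl member, -46.8 kcal/mol, about the same; the 3-furyl member, -45.5 kcal/mol. Does the reaction energy go along with the barrier here? Among the four members, in every pair that differs in both, the lower barrier in electronic energy above the complex of the two partners at ωB97M-V/def2-TZVP//B3LYP-D3(BJ)/def2-SVP in the gas phase goes with the lower reaction energy between the minima at the two ends of the path.

Now we look at the new carbon-carbon bond in the optimised structures. In rising order of the length of C1-C6 at the transition state: the oxazol-2-yl member, 2.17 Å, and the cyanomethyl member, 2.18 Å, about the same; the 3-furyl member, 2.22 Å, and the 2-furyl member, 2.24 Å, about the same. And the C1-C6 distance, does it go along with the barrier? Among the four members, in every pair that differs in both, the lower barrier in electronic energy above the complex of the two partners at ωB97M-V/def2-TZVP//B3LYP-D3(BJ)/def2-SVP in the gas phase goes with the shorter C1-C6 distance at the transition state; in two further pairs the barrier differs though that distance does not.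

The other new bond is O5-C8. The optimised structures carry O5-C8 measuring 2.18 Å at the transition state of the oxazol-2-yl member, O5-C8 measuring 2.18 Å at the transition state of the cyanomethyl member and O5-C8 measuring 2.17 Å at the transition state of the 2-furyl member. The remaining member has O5-C8 measuring 2.15 Å at the transition state of the 3-furyl member.

How far has each new bond come? Bond orders are Wiberg bond orders in the IAO basis, at B3LYP-D3(BJ)/def2-SVP. We take the 2-furyl member: C1-C6 has made 30% of its change in bond order at the transition state of the 2-furyl member, and O5-C8 has made 25% of its change in bond order. On the board that becomes a plain statement: C1-C6 and O5-C8 are about equally far along at the transition state of the 2-furyl member. For the whole series we write one last line: the transition state is early in all four members.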